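`CC(C)(C1CCC1)[C:3]#[CH:6].C[S:8][OH:9]>>CC(C)(C1CCC1)[C:3](=[CH2:6])[S@:8](C)=[O:9]`

`CC(C)(c1cccc(Cl)c1)[C:3]#[CH:6].C[S:8][OH:9]>>CC(C)(c1cccc(Cl)c1)[C:3](=[CH2:6])[S@@:8](C)=[O:9]`

Read from left to right, both reactions drawn here are of one class: each is a syn addition of a sulfenic acid to an alkyne over five centres, giving the vinyl sulfoxide.

The cyclobutyl member and the 3-chlorophenyl member differ in a single group: the cyclobutyl member has a saturated four-membered carbon ring, joined through one ring carbon, and the 3-chlorophenyl member has a benzene ring with a chlorine atom meta to its point of attachment. In each member this group is bonded to a quaternary carbon that also bears two methyl groups and the alkyne unit. The alkyne is terminal: C3 is its inner carbon, bonded to the quaternary carbon, and C6 is its outer carbon, bearing one hydrogen. The partner in both reactions is methanesulfenic acid, in which S8 carries a methyl group and O9, and O9 carries H9. Two bonds form, C6-H9 and C3-S8, and one breaks, O9-H9. C6-C3 is triple in the alkyne and double in the product. S8 and O9 remain bonded, drawn single in the acid and double in the product. The quaternary carbon that holds the changed group is a neighbour of C3; it gains and loses no bond, and it is the one atom that separates the group from C3. Each product is a vinyl sulfoxide: C6 is a methylene end, and C3 bears S8 and the quaternary carbon.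

The barriers are given in electronic energy, in the gas phase; each structure is the one optimised at B3LYP-D3(BJ)/def2-SVP, whatever the level of its energy; gaps of 1.0 kcal/mol or less are left uncalled; both members' barriers are counted from the separated molecules.

The cyclobutyl member's barrier stands at 8.4 kcal/mol and the 3-chlorophenyl member's at 3.2 kcal/mol at B3LYP-D3(BJ)/def2-SVP; the 3-chlorophenyl member's is the lower by 5.2 kcal/mol.

For the cyclobutyl member the barrier at ωB97M-V/def2-TZVP is 14.6 kcal/mol, for the 3-chlorophenyl member it is 9.5 kcal/mol; between the two lies a gap of 5.1 kcal/mol, the 3-chlorophenyl member being the lower.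

Set against B3LYP-D3(BJ)/def2-SVP, ωB97M-V/def2-TZVP moves the cyclobutyl member's barrier by +6.2 kcal/mol and the 3-chlorophenyl member's by +6.3 kcal/mol; the 3-chlorophenyl member's barrier less the cyclobutyl member's makes a gap of -5.2 kcal/mol before the change and of -5.1 kcal/mol after, a move of 0.1 kcal/mol.

Among 274 counted pairs that 197 reactions of the class form, 6.2 kcal/mol is the median size of a barrier's move and 0.3 kcal/mol that of a gap's; eight of ten gaps move by 0.8 kcal/mol or less; among the 119 pairs with a called gap at B3LYP-D3(BJ)/def2-SVP the order is the same at ωB97M-V/def2-TZVP for 107, the other way round for none and too close to call for 12; this pair is among those counted.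

If a further pair of this class is in question, take the gap at B3LYP-D3(BJ)/def2-SVP as the estimate of the gap at ωB97M-V/def2-TZVP, usually to within 0.8 kcal/mol; the barriers themselves move at least twice as far: 6.2 kcal/mol in the median against 0.3 kcal/mol; how true either level is lies outside these numbers.

With 0.1 kcal/mol, the move of this pair's gap lies within the allowance of 0.8 kcal/mol; and the order stands: the lower barrier is the 3-chlorophenyl member's at B3LYP-D3(BJ)/def2-SVP and at ωB97M-V/def2-TZVP.

How often such an estimate holds was counted on some computed cases of the class; for further cases it may hold less often.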